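`CCOC(=O)[CH2:8][C:2](C)(C)[N+:6](=[O:1])[O-:4]`

Start with the drawing. C2 carries two methyl groups and the nitro group, bonded through N6, and it has no hydrogen of its own. Its neighbour C8 is a methylene carbon that carries the ethyl ester group, and H8 is one of its two hydrogens. On N6 sit two oxygens: O1, drawn double, and O4, drawn single with a formal minus charge, against the formal plus charge on N6. The step as drawn is `CCOC(=O)[CH2:8][C:2](C)(C)[N+:6](=[O:1])[O-:4]>>CCOC(=O)[CH:8]=[C:2](C)C.[N:6](=[O:1])[OH:4]`.

As drawn, from left to right, this step is a five-centre loss of nitrous acid from a nitroalkane. Two bonds break, H8-C8 and C2-N6, and one forms, H8-O4. C8-C2 rises to a double bond, and that gives the unsaturated ester `CCOC(=O)[CH:8]=[C:2](C)C`. H8 ends up on O4, and N6 keeps both of its oxygens, and that gives `[O:1]=[N:6][OH:4]`. C8 gives up H8 and C2 gives up N6, and both of those end up in the same small molecule.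

For the numbers that come, unless the sentence names something else, read every energy as electronic energy at B3LYP-D3(BJ)/def2-SVP in the gas phase and every barrier as measured from the minimum at the reactant end of the path. As for the bonds, by bond order is meant the Wiberg bond order in the IAO basis.

Watch H8-O4, H8-C8 and C2-N6 along the path. The point at 23% of the stretch of the path in which the bonds change has an electronic energy at B3LYP-D3(BJ)/def2-SVP in the gas phase of 16.3 kcal/mol above the minimum at the reactant end of the path, with 1.91 Å for H8-O4 (bond order 0.05), 1.11 Å for H8-C8 (0.85), 1.84 Å for C2-N6 (0.63).

Where on the way does the transition state lie? The transition state comes at 67% of the stretch of the path in which the bonds change. Judged by how far the bond changes have come at the transition state, 62% on average (under 40% early, over 60% late), the transition state is late; the per cent of the stretch says where it lies on the way, which is another measure. How high is that climb? The calculation puts it at a 38.4 kcal/mol barrier above the minimum at the reactant end of the path, in electronic energy at B3LYP-D3(BJ)/def2-SVP in the gas phase. Beside it stands a 42.0 kcal/mol barrier above the minimum at the reactant end of the path, in electronic energy at ωB97M-V/def2-TZVP//B3LYP-D3(BJ)/def2-SVP in the gas phase.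

What do H8-O4, H8-C8 and C2-N6 look like at that summit? The point at 67% of the stretch of the path in which the bonds change has an electronic energy at B3LYP-D3(BJ)/def2-SVP in the gas phase of 38.4 kcal/mol above the minimum at the reactant end of the path, with 1.22 Å for H8-O4 (bond order 0.46), 1.43 Å for H8-C8 (0.37), 2.12 Å for C2-N6 (0.29). The shape there is s-cis, with the oxygen of the non-reacting carbonyl group on the same side of its bond to C8 as the forming double bond C8-C2.

Do H8-C8 and H8-O4 change together, or one after the other? Along the path H8-C8 and H8-O4 change together. And how do C2-N6 and H8-C8 compare at the transition state? C2-N6 and H8-C8 are about equally far along at the transition state. The path has a single stage.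

Now H8-O4, H8-C8 and C2-N6 once more, on the product side of the transition state. The point at 98% of the stretch of the path in which the bonds change has an electronic energy at B3LYP-D3(BJ)/def2-SVP in the gas phase of 28.3 kcal/mol above the minimum at the reactant end of the path, with 0.99 Å for H8-O4 (bond order 0.76), 1.92 Å for H8-C8 (0.07), 2.32 Å for C2-N6 (0.07). From the point at 98% of that stretch the energy has 11.8 kcal/mol yet to fall to the minimum at the product end of the path. The step has a reaction energy that comes to 16.5 kcal/mol between the minima at the two ends of the path, in electronic energy at B3LYP-D3(BJ)/def2-SVP in the gas phase.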